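`C=C(C)[N:1](N)[O:3][CH:5]=C`

Look first at what sits on the reacting atoms in the drawing: an amino group and an isopropenyl group on N1, and a vinyl group on O3, attached through C5: `C=C(C)[N:1](N)[O:3][CH:5]=C>>C=C(C)[N+:1](N)([O-:3])[CH:5]=C`. The steps of one class all share one pattern of changing bonds between the same elements; in this step a carbon-nitrogen bond forms and a carbon-oxygen bond breaks; the members are steps that start from one molecule, taken from two public data sets and computed anew. Membership goes by the changing bonds and by which of them share an atom, not by what else the molecule bears; the largest member has 10 non-hydrogen atoms.

The reactant is a single open-chain molecule, and its reacting atoms N1, O3 and C5 are joined in that order. N1 has three neighbours and O3 has two, and neither bears a formal charge. N1 and C5 have no bond between them; O3 is the link. C5 bears one hydrogen and is double-bonded to a methylene end. The isopropenyl group is attached to N1 through its central carbon, which also carries a methyl group and is double-bonded to a second methylene end. The amino nitrogen is bonded directly to N1. In the step, N1-C5 forms and C5-O3 breaks, and C5 is the atom that the two bonds share. The product `C=[CH:5][N+:1](N)([O-:3])C(=C)C` has the vinyl group on N1 through the new bond: N1 bears four groups and a formal positive charge, and O3, with N1 as its one neighbour, bears a formal negative charge.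

In this class one molecule passes through the saddle point; level, geometries and harmonic frequencies: B3LYP-D3(BJ)/def2-SVP, gas phase; both barriers count from the minimum at the reactant end of the path. At absolute zero the vibrations still hold energy, the zero-point energy; its change up to the saddle point corrects the electronic barrier. This step's barrier goes from 52.8 kcal/mol in electronic energy to 51.5 kcal/mol with zero-point energy: by -1.3 kcal/mol. Counted over 111 of the class's steps, the correction has a median of -1.9 kcal/mol; the middle four fifths reach from -2.2 kcal/mol to -1.4 kcal/mol; the step told here lies over that range. With only the electronic barrier of a further step in hand: take off 1.9 kcal/mol, keep 0.5 kcal/mol as margin; at least four of five counted steps lay inside. Here: 50.9 kcal/mol with the median correction, 51.5 kcal/mol by the calculation: 0.6 kcal/mol apart, outside the margin.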